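What is the barrier of the step `c1c(cccc1)CC[C@]1(C=c2c(=CC1)[c:8]([O-:2])c([C@@H](c1ccccc1)CC)c(=O)o2)CCC.[CH3:7][Br:5]>>c1ccccc1[C@H](c1c(oc2c(=CC[C@@](CCc3ccccc3)(C=2)CCC)[c:8]1[O:2][CH3:7])=O)CC.[Br-:5]`, and how high is it?

The bond O2-C7 has to form and the bond C7-Br5 has to break. In the substrate O2 sits on C8 and bears the negative charge, and in the bromomethane C7 carries Br5. In the product O2 is bonded to both C8 and C7, and Br5 stands alone as bromide. In kind, the step is an SN2 attack on an alkyl halide by an enolate oxygen.

Three questions are open. How high does the saddle point stand? Does that figure change with the kind of energy? Does it change with the zero of the count?

To place the saddle point, counting starts at the separated molecules, in gas-phase electronic energy, unless said otherwise. Both energies and geometries were obtained with a neural network potential named OrbMol v2. On this convention this step has a 6.5 kcal/mol barrier, in electronic energy, above the separated molecules. One initial conformer underlies the barrier.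

The next kind of energy on hand is free energy. The treatment of low modes after Grimme gives each vibration an entropy between that of a harmonic oscillator and that of a free rotor, the closer to the rotor the softer the vibration, while zero-point energy and enthalpy stay harmonic. With this treatment the step has a 20.0 kcal/mol barrier, in free energy (Grimme's treatment of low modes, 1 atm and 298 K), above the separated molecules. Put as a shift, free energy in place of electronic energy raises the barrier measured from the isolated molecules by 13.5 kcal/mol.

That leaves the zero. The two reactants offer two of them: the molecules apart, and the minimum in which the substrate and the bromomethane lie bound to each other. On the second zero this step has a 16.9 kcal/mol barrier, in electronic energy, above the complex of both partners. From the complex of the two partners the electronic barrier is 10.4 kcal/mol higher than from the separated molecules. Free energy on that same zero gives an 18.1 kcal/mol barrier, in free energy, above the two partners' complex. The potential was trained to match ωB97M-V/def2-TZVPD.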